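Exam question: for the step `C[SiH:5](C)[C@H:6]1[CH:7]=[CH:2][CH:3]=[C:9]1C(=O)C(F)(F)F>>C[SiH:5](C)[C@@H:7]1[CH:6]=[C:9](C(=O)C(F)(F)F)[CH:3]=[CH:2]1`, which bonds change and how high is the barrier?

The bond that has to form is Si5-C7 and the bond that has to break is Si5-C6. Both belong to Si5, the silicon of the dimethylsilyl group, so that group leaves one ring carbon and ends on the neighbouring one. The reactant is a cyclopentadiene, a five-membered carbon ring with two double bonds and one saturated ring atom. Going round the ring as drawn gives C6, C7, C2, C3, C9 and back to C6. C6 is the saturated atom and carries Si5 and a hydrogen. The double bonds are C7-C2 and C3-C9, joined through C2-C3. The trifluoroacetyl group stands on C9, right beside C6.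

With Si5 on C7, that carbon is the saturated ring atom, so C7-C2 drops to a single bond. C6 has lost Si5 and keeps its hydrogen, so C6-C9 rises to a double bond. C9 has room for one double bond, so C3-C9 drops to a single bond. That leaves C2 and C3 each short of a partner, so C2-C3 rises to a double bond. The product is again a cyclopentadiene, with C6-C9 and C2-C3 as its double bonds, joined through C3-C9. The trifluoroacetyl group stays on C9, and C6 now stands between C9 and the silicon-bearing C7. All six bond changes belong to this one step, and what remains is the height of its barrier.

No structure was relaxed in a solvent: each number there rests on single points at the gas-phase geometries and is set against the gas phase; energies are electronic, at B3LYP-D3(BJ)/def2-SVP, the barrier counted from the minimum at the reactant end of the path; 0.5 kcal/mol or less counts as about the same. The calculation finds for this step a barrier of 13.9 kcal/mol in the gas phase. In acetonitrile the conductor-like model lowers the barrier by 1.3 kcal/mol and SMD lowers it by 1.4 kcal/mol. In toluene the conductor-like model lowers the barrier by 0.7 kcal/mol and SMD lowers it by 0.7 kcal/mol. Acetonitrile leaves the barrier 0.6 kcal/mol below where toluene leaves it, both in the conductor-like model.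

The charges are IAO charges. The labelled atoms are, as drawn, the silicon Si5 and the ring carbons C6, C7, C2, C3 and C9; at them Si5-C7 forms, Si5-C6 breaks, C6-C9 and C2-C3 rise to double bonds, and C7-C2 and C3-C9 drop to single bonds. The labelled atoms bear about as much charge, whatever its sign, at the transition state as at the reactant end of the path. Of every 100 steps computed alike whose labelled atoms bear about as much charge, signs aside, at the transition state, acetonitrile in the conductor-like model lowers the barrier in 51, leaves it about the same in 33 and raises it in 16: this step is one of the 51 with the lower barrier; in SMD acetonitrile lowers this step's barrier.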